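`C1COC(/[CH:2]=[CH:8]\[CH2:3][O:7][C:9]#[N:1])O1`

How high is the barrier for this rearrangement, and how much does that number depend on the level of theory?

Start with the ring of six atoms that the reacting atoms form at the saddle point: N1, C9, O7, C3, C8 and C2, taken from the step `C1COC(/[CH:2]=[CH:8]\[CH2:3][O:7][C:9]#[N:1])O1>>C1COC([C@@H:2]([N:1]=[C:9]=[O:7])[CH:8]=[CH2:3])O1`. Read the left side atom by atom. C3 is a methylene carbon bonded to O7 and to C8; O7 is bonded to C9; and C9 ends in a triple bond to N1. Further along the chain, C8 and C2 share a double bond, and C2 carries the ring of five atoms with its two oxygens. That ring stays as drawn on both sides. Now the right side. N1-C2 forms and O7-C3 breaks. C3-C8 rises to a double bond, C8-C2 drops to a single bond, C9-O7 rises to a double bond, and N1-C9 drops from a triple to a double bond. The nitrogen now sits on C2, and C3 has become the methylene end of a vinyl group.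

The step drawn here, read from left to right, is a [3,3]-sigmatropic rearrangement of an allylic cyanate or thiocyanate to an isocyanate or isothiocyanate.

The saddle point and the minima on both sides were optimised at B3LYP-D3(BJ)/def2-SVP in the gas phase, and every other level here is a single point on those geometries. How high is the climb from the reactant at each level? What energy separates the two ends of the path? And how far apart do the levels place the barrier?

Unless something else is named, an energy here is an electronic energy at B3LYP-D3(BJ)/def2-SVP in the gas phase and a barrier is counted from the reactant at its lowest located minimum. The climb to the saddle point comes out as a barrier of 16.8 kcal/mol at B3LYP-D3(BJ)/def2-SVP in the gas phase, in electronic energy, above the reactant at its lowest located minimum. A single point on the same structures delivers a barrier of 23.2 kcal/mol at M06-2X/6-311+G(d,p)//B3LYP-D3(BJ)/def2-SVP in the gas phase, in electronic energy, above the reactant at its lowest located minimum. The second single point yields a barrier of 21.3 kcal/mol at ωB97X-D/def2-TZVP//B3LYP-D3(BJ)/def2-SVP in the gas phase, in electronic energy, above the reactant at its lowest located minimum.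

Now the two ends of the path, reactant and product. The optimised minima carry a -30.5 kcal/mol reaction energy at B3LYP-D3(BJ)/def2-SVP in the gas phase, in electronic energy, between the reactant and the product, each at its lowest located minimum. For the first single point, the calculation has a -26.4 kcal/mol reaction energy at M06-2X/6-311+G(d,p)//B3LYP-D3(BJ)/def2-SVP in the gas phase, in electronic energy, between the reactant and the product, each at its lowest located minimum. The second single point lands on a -29.9 kcal/mol reaction energy at ωB97X-D/def2-TZVP//B3LYP-D3(BJ)/def2-SVP in the gas phase, in electronic energy, between the reactant and the product, each at its lowest located minimum.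

Back to the saddle point, then, and to the gap between the barriers. Set against B3LYP-D3(BJ)/def2-SVP, M06-2X/6-311+G(d,p)//B3LYP-D3(BJ)/def2-SVP raises the barrier, counted from the reactant at its lowest located minimum, by 6.4 kcal/mol; both barriers are in electronic energy in the gas phase. For the other single point, set against B3LYP-D3(BJ)/def2-SVP, ωB97X-D/def2-TZVP//B3LYP-D3(BJ)/def2-SVP raises the barrier, counted from the reactant at its lowest located minimum, by 4.5 kcal/mol; both barriers are in electronic energy in the gas phase.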